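I start with what is drawn: `c1ccc(C/[CH:3]=[CH:4]\[CH2:6][O:1][CH:9]=[CH2:8])cc1`. O1 links the allylic methylene C6 to the vinyl carbon C9. C9 is doubly bonded to the terminal methylene C8. C6 hangs on C4, which is doubly bonded to C3 in a cis alkene. C3 carries a benzyl group, so a methylene stands between C3 and the phenyl ring.

Now the change. C8-C3 forms. O1-C6 breaks. C9-O1 rises to a double bond, and C6-C4 rises to a double bond. C8-C9 drops to a single bond, and C4-C3 drops to a single bond. I arrive at the aldehyde `c1ccc(C[C@@H:3]([CH2:8][CH:9]=[O:1])[CH:4]=[CH2:6])cc1`. At the saddle point the reacting atoms form a ring of six atoms, a chair.

How high is the climb? The forecaster reasoned that a cis group on the allyl end would be pushed into a pseudoaxial place in the chair. It expected only a small penalty from that, since it thought the benzyl group flexible. The forecaster judged that the phenyl ring would not conjugate with the reacting atoms. It therefore expected a barrier somewhat above that of the unsubstituted parent. For the reaction energy, the forecaster argued that the new carbonyl group should pay well. It expected the change from a disubstituted to a monosubstituted alkene to give a part of that back.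

I fix my convention: what follows is electronic energy at ωB97M-V/def2-TZVP on geometries from B3LYP-D3(BJ)/def2-SVP in the gas phase wherever nothing else is named, with each barrier counted from the reactant at its lowest located minimum. For this chair I find a 33.3 kcal/mol barrier in electronic energy above the reactant at its lowest located minimum at ωB97M-V/def2-TZVP//B3LYP-D3(BJ)/def2-SVP in the gas phase. On the height of the climb, the blind forecast of 29.5 kcal/mol for the barrier in electronic energy above the reactant at its lowest located minimum at ωB97M-V/def2-TZVP//B3LYP-D3(BJ)/def2-SVP in the gas phase was 3.8 kcal/mol too low. The blind forecast of -17.0 kcal/mol for the reaction energy in electronic energy between the separate, relaxed molecules of the two sides at ωB97M-V/def2-TZVP//B3LYP-D3(BJ)/def2-SVP in the gas phase was 0.3 kcal/mol too high, which counts as a hit.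

Next, the kind of energy. Going from electronic energy to electronic energy with zero-point energy at B3LYP-D3(BJ)/def2-SVP in the gas phase lowers the barrier, counted from the reactant at its lowest located minimum, by 1.7 kcal/mol. Going from electronic energy to enthalpy at B3LYP-D3(BJ)/def2-SVP in the gas phase lowers the barrier, counted from the reactant at its lowest located minimum, by 2.1 kcal/mol. With harmonic free energy I get a 32.9 kcal/mol barrier in free energy (harmonic, 1 atm) above the reactant at its lowest located minimum at ωB97M-V/def2-TZVP//B3LYP-D3(BJ)/def2-SVP in the gas phase. Treating the low modes gives a 32.4 kcal/mol barrier in free energy (low modes after Grimme, 1 atm) above the reactant at its lowest located minimum at ωB97M-V/def2-TZVP//B3LYP-D3(BJ)/def2-SVP in the gas phase. The standard state of a free energy for dissolved species is a fixed concentration of one mole per litre in place of a fixed gas pressure. In that state I read a 32.4 kcal/mol barrier in free energy (low modes after Grimme, 1 M) above the reactant at its lowest located minimum at ωB97M-V/def2-TZVP//B3LYP-D3(BJ)/def2-SVP in the gas phase.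

Then the level, on the same geometries: the barrier in electronic energy above the reactant at its lowest located minimum in the gas phase, always with the saddle point and the minima on both sides as optimised at B3LYP-D3(BJ)/def2-SVP, comes to 29.0 kcal/mol at B3LYP-D3(BJ)/def2-SVP, 27.0 kcal/mol at B3LYP-D3(BJ)/6-31G(d), 33.1 kcal/mol at M06-2X/6-311+G(d,p), 33.6 kcal/mol at ωB97X-D/def2-TZVP and 33.3 kcal/mol at ωB97M-V/def2-TZVP. In electronic energy in the gas phase, the change from B3LYP-D3(BJ)/def2-SVP to ωB97X-D/def2-TZVP//B3LYP-D3(BJ)/def2-SVP raises the barrier, counted from the reactant at its lowest located minimum, by 4.7 kcal/mol.

Finally the medium. Going from the gas phase to the SMD (solvation model based on density) continuum model of toluene at B3LYP-D3(BJ)/def2-SVP, in electronic energy, moves the barrier, counted from the reactant at its lowest located minimum, by 0.5 kcal/mol, which counts as about the same. Going from the gas phase to a conductor-like polarizable continuum model of acetonitrile at B3LYP-D3(BJ)/def2-SVP, in electronic energy, lowers the barrier, counted from the reactant at its lowest located minimum, by 1.5 kcal/mol.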